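Two bonds have to be made in `Cc1ccc([C:9]#[N+:6][CH2-:3])cc1.CN(C)[C:7]#[N:1]>>Cc1ccc([C:9]2=[N:6][CH2:3][N:1]=[C:7]2N(C)C)cc1`: C9-C7 and C3-N1. No bond is drawn as breaking outright. C7-N1 and C9-N6 are each a triple bond on the left and a double bond on the right.

I read the left side now. C9 carries the benzene ring with its methyl group and is triple-bonded to N6. N6 bears a formal positive charge and is joined to C3. C3 is a methylene end with a formal negative charge. In the partner, C7 carries the dimethylamino group and is triple-bonded to N1.

Now the right side. C9 is bonded to C7, and C3 is bonded to N1. That closes a ring of five atoms: C9, N6, C3, N1 and C7. The formal charges are gone.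

As drawn, from left to right, this step is a 1,3-dipolar cycloaddition of a nitrile ylide to a cyano group.

Where do the structures come from? The saddle point and the minima on both sides were optimised at B3LYP-D3(BJ)/def2-SVP in the gas phase. That is the geometry's own level. Two other levels enter as single points on those same structures: M06-2X/6-311+G(d,p) and ωB97X-D/def2-SVP.

I have three levels and one saddle point. What does each change of level do to the barrier? How high is the barrier at each level? And what is the reaction energy at each?

I fix the convention now: unless something else is named, an energy here is an electronic energy at B3LYP-D3(BJ)/def2-SVP in the gas phase and a barrier is counted from the separated molecules.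

I take the shifts one level at a time, starting from the geometry's own level. In electronic energy in the gas phase, the change from B3LYP-D3(BJ)/def2-SVP to M06-2X/6-311+G(d,p)//B3LYP-D3(BJ)/def2-SVP raises the barrier, counted from the separated molecules, by 2.3 kcal/mol. I move on to the remaining level. In electronic energy in the gas phase, the change from B3LYP-D3(BJ)/def2-SVP to ωB97X-D/def2-SVP//B3LYP-D3(BJ)/def2-SVP raises the barrier, counted from the separated molecules, by 2.2 kcal/mol.

With the shifts settled, I write down the barriers themselves, the geometry's own level at the head. One set of structures, the saddle point and the minima on both sides as optimised at B3LYP-D3(BJ)/def2-SVP, gives a barrier in electronic energy above the separated molecules in the gas phase of 5.4 kcal/mol at B3LYP-D3(BJ)/def2-SVP, 7.7 kcal/mol at M06-2X/6-311+G(d,p) and 7.6 kcal/mol at ωB97X-D/def2-SVP.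

Now the other end of the path: the product against the starting molecules. The calculation assigns the step a -67.6 kcal/mol reaction energy at B3LYP-D3(BJ)/def2-SVP in the gas phase, in electronic energy, between the separate, relaxed molecules of the two sides. Then comes a -68.9 kcal/mol reaction energy at M06-2X/6-311+G(d,p)//B3LYP-D3(BJ)/def2-SVP in the gas phase, in electronic energy, between the separate, relaxed molecules of the two sides. The third level closes the list with a -75.4 kcal/mol reaction energy at ωB97X-D/def2-SVP//B3LYP-D3(BJ)/def2-SVP in the gas phase, in electronic energy, between the separate, relaxed molecules of the two sides.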